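Two furans are set against one aldehyde, `O=CCF`. One is the methoxy member, `COc1ccoc1`, and the other is the bromo member, `Brc1ccoc1`. The reaction of the methoxy member, with labels on the reacting atoms, is `CO[c:2]1[cH:7][cH:4]o[cH:8]1.FC[CH:5]=[O:9]>>CO[C:2]1=[CH:7][C@H:4]2O[C@@H:8]1[C@H:5](CF)[O:9]2`.

Which atoms does the change touch? Two bonds form, C8-C5 and C4-O9, and the ring oxygen ends as a bridge. C5-O9 drops to a single bond. C2-C7 rises to a double bond. The group that varies sits on C2, and C2 gains no new bond. C2 is joined directly to C8, one of the two ring carbons that do gain one. It reaches C4 through C7. The fluoromethyl group sits on C5, the carbon that bonds to C8.

What should the swap do to the barrier? The forecaster reasoned that the ring would donate and the aldehyde would accept. It reasoned that the fluoromethyl group would make C5 a good electrophile. A methoxy group on C2 should push electron density onto C8. Bromine on C2 should withdraw electron density and should leave C8 less nucleophilic. The forecaster thought that the two groups would pull in opposite directions on one terminus. The forecaster expected the methoxy member to have the lower barrier. It guessed a figure for the gap as well.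

Unless the sentence names something else, read every energy as electronic energy at ωB97M-V/def2-TZVP on geometries from B3LYP-D3(BJ)/def2-SVP in the gas phase and every barrier as measured from the separated molecules. The blind forecast that the methoxy member would have the lower barrier holds: the barrier in electronic energy above the separated molecules at ωB97M-V/def2-TZVP//B3LYP-D3(BJ)/def2-SVP in the gas phase for the bromo member, 19.9 kcal/mol, is higher than that for the methoxy member, 15.2 kcal/mol. The barrier in electronic energy above the separated molecules at ωB97M-V/def2-TZVP//B3LYP-D3(BJ)/def2-SVP in the gas phase of the bromo member lies 4.7 kcal/mol above that of the methoxy member. Turning to the size, the blind forecast of 5.0 kcal/mol for the gap by which the methoxy member would lie below the other, both barriers taken in electronic energy above the separated molecules at ωB97M-V/def2-TZVP//B3LYP-D3(BJ)/def2-SVP in the gas phase, came out 0.3 kcal/mol too large, which counts as a hit. A second pair of barriers comes with the geometries: the barrier in electronic energy above the separated molecules at B3LYP-D3(BJ)/def2-SVP in the gas phase for the bromo member, 17.2 kcal/mol, is higher than that for the methoxy member, 12.8 kcal/mol.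

What do the two transition states look like? Each has the reacting atoms in a ring of six atoms, and each is exo.

How far has each forming bond come? By bond order is meant the Wiberg bond order in the IAO basis, at B3LYP-D3(BJ)/def2-SVP. The transition state is central in both members. The methoxy member shows C8-C5 at 1.81 Å and C4-O9 at 2.12 Å at the transition state of the methoxy member, and C8-C5 is further along than C4-O9 at the transition state of the methoxy member. The bromo member shows C8-C5 at 1.83 Å and C4-O9 at 2.06 Å at the transition state of the bromo member, and at the transition state of the bromo member, C8-C5 is further along than C4-O9. The two members are about the same in the C8-C5 distance, the share of its change in bond order that C8-C5 has made and the share of its change in bond order that C4-O9 has made, all at the transition state.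

The remaining question is the bond at C4. C4-O9 at the transition state of the methoxy member, 2.12 Å, is longer than that bond at the transition state of the bromo member, 2.06 Å.

Where does the step end? The reaction energy in electronic energy between the separate, relaxed molecules of the two sides at ωB97M-V/def2-TZVP//B3LYP-D3(BJ)/def2-SVP in the gas phase for the bromo member, -3.8 kcal/mol, is higher than that for the methoxy member, -7.9 kcal/mol.

Does the C4-O9 distance at the transition state go along with the barrier here?

In this pair the lower barrier in electronic energy above the separated molecules at ωB97M-V/def2-TZVP//B3LYP-D3(BJ)/def2-SVP in the gas phase goes with the longer C4-O9 distance at the transition state.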